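In `CC(C)(C)O[C:6](=[CH2:2])[CH-:5][N+:4](C)=[CH2:7]>>CC(C)(C)O[C:6]1=[CH:5][N:4](C)[CH2:7][CH2:2]1`, a tert-butoxy group sits on C6 through its oxygen, and a methyl group sits on N4. The remaining atoms of the reacting chain bear only hydrogen: C2 and C7 are methylene ends with two hydrogens each, and C5 carries one. The reactant is an open chain running C2, C6, C5, N4, C7, neutral overall but drawn with separated formal charges, positive on N4 and negative on the neighbouring C5. N4 is joined to C7 by a double bond and to C5 by a single bond; C6 is joined to C5 by a single bond and to C2 by a double bond. The two methylene ends of the chain meet in this step: the new bond C7-C2 forms and closes the ring. In the same step, N4-C7 drops to a single bond, C6-C2 drops to a single bond, and C5-C6 rises to a double bond. The product holds one five-membered ring, made up of nitrogen and four carbons, and carries no formal charge. C7 and C2 are now saturated ring carbons, and C5 is an alkene carbon bonded to N4.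

The numbers of 49 reactions of our own computing, each, as drawn, a 1,5-electrocyclisation of a C-vinyl azomethine ylide, stand together on a card (a summary in numbers, counted over reactions of one class) of this reaction's class; all of them start from an N-methyl azomethine ylide with a CH2 end and a 1-substituted vinyl group on its other carbon, or an azomethine ylide with a CH2 end and a prop-1-en-2-yl group on its other carbon and a carbon group on nitrogen. The setting: electronic energy, ωB97M-V/def2-TZVP//B3LYP-D3(BJ)/def2-SVP, the gas phase; a barrier is measured from the minimum at the reactant end of the path. Eight of ten barriers of the card lie between 7.5 kcal/mol and 10.5 kcal/mol; the median is 8.8 kcal/mol. As an estimate for a member left out, the median of the others has a mean absolute error of 1.0 kcal/mol; for 88% of the members it lies within two kcal/mol. The other members' median gives this reaction 8.8 kcal/mol. For this reaction the calculation gives a barrier of 9.5 kcal/mol. Held against the range that eight in ten of the card's barriers fill, this barrier lies inside it. The estimate is 0.7 kcal/mol too low; this miss is smaller than the card's mean error, 1.0 kcal/mol. At the saddle point, C7-C2 spans 2.43 Å to 2.54 Å over the card's middle eight tenths, is estimated at 2.50 Å and calculated at 2.47 Å.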